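Take the forecaster's seat for a moment, and you have two structures, the bonds that change, the level, the medium and the question asked. Notice what you do not have: the forecaster saw no number of the calculation, neither an energy nor a distance nor a charge. Here is the step as drawn: `COC(=O)C[N+:5](=[CH2:7])[O-:4].c1cncc([C:6]#[CH:3])c1>>COC(=O)C[N:5]1[CH2:7][C:6](c2cccnc2)=[CH:3][O:4]1`.

As drawn, from left to right, this step is a 1,3-dipolar cycloaddition of a nitrone to an alkyne.

Partner A is `[CH2:7]=[N+:5]([O-:4])CC(=O)OC`, which bears O4, N5 and C7, and partner B is `[CH:3]#[C:6]c1cccnc1`, which bears C3 and C6.

Read the drawing with me. In partner A, C7 is a methylene carbon doubly bonded to N5, and N5 carries a positive charge while O4 carries a negative one. The third group on N5 is a methylene that leads to a methyl ester. In partner B, C6 carries the pyridine ring, and C3 is the terminal carbon with its hydrogen. Two bonds form, C7-C6 and O4-C3, so a five-membered ring closes. Count its atoms with your finger: O4, N5, C7, C6, C3. On the way, C7-N5 drops to a single bond, and C6-C3, drawn triple on the left, is drawn double on the right.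

What would you reason from this alone? Ask yourself three things: how high, how long, how far along. The forecaster reasoned that an alkyne should react less readily than the matching alkene. It argued that the linear triple bond would cost energy to bend at the transition state. It expected a barrier somewhat above that of the alkene case. For the two new bonds, the forecaster expected C7-C6 to be the shorter at the saddle point. It expected O4-C3 to be the longer one. The forecaster reasoned that both forming bonds would still be short of their final lengths and that the alkyne would be only partly bent. It concluded that the transition state should be early for a strongly exothermic ring-forming step.

Now open the calculation. What connects the two sides? The saddle point has a single imaginary frequency of 415i cm-1, and the path has a single stage.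

How high is the climb? One convention first: unless something else is named, barriers are counted from the separated molecules and given in electronic energy, in the gas phase, at ωB97M-V/def2-TZVP//B3LYP-D3(BJ)/def2-SVP. Keep your eye on the last figure of the next sentence. On the geometries optimised at B3LYP-D3(BJ)/def2-SVP, the saddle point's and those of the minima on both sides, the barrier in electronic energy above the separated molecules in the gas phase comes to 4.5 kcal/mol at B3LYP-D3(BJ)/def2-SVP, 3.6 kcal/mol at B3LYP-D3(BJ)/6-31G(d), 3.5 kcal/mol at PBE0-D3(BJ)/def2-SVP, 8.2 kcal/mol at PBE0-D3(BJ)/def2-TZVP and 10.6 kcal/mol at ωB97M-V/def2-TZVP. The blind forecast of 16.5 kcal/mol for the barrier in electronic energy above the separated molecules at ωB97M-V/def2-TZVP//B3LYP-D3(BJ)/def2-SVP in the gas phase lies 5.9 kcal/mol over the calculated value.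

And the energy of the whole step? The ring comes with a reaction energy of -53.7 kcal/mol between the separate, relaxed molecules of the two sides, in electronic energy at ωB97M-V/def2-TZVP//B3LYP-D3(BJ)/def2-SVP in the gas phase.

Which pair of frontier orbitals lies closer across the two molecules? The gap from the HOMO of partner A to the LUMO of partner B at B3LYP-D3(BJ)/def2-SVP, 4.8 eV, is smaller than the gap from the HOMO of partner B to the LUMO of partner A at B3LYP-D3(BJ)/def2-SVP, 6.0 eV.

Now go to the geometry of the saddle point, one forming bond at a time. The optimised structure has a C7-C6 distance of 2.27 Å at the transition state. The forecast of 2.20 Å for C7-C6 is 0.07 Å shorter than the calculated value and counts as a hit. Turn to the oxygen end of the ring, where the same structure has an O4-C3 distance of 2.04 Å. The forecast of 2.40 Å for O4-C3 is 0.36 Å longer than the calculated value. The guess that C7-C6 would be the shorter of the two forming bonds at the saddle point does not hold. For comparison, the finished ring has a C7-C6 distance of 1.52 Å at the product end of the path and an O4-C3 distance of 1.36 Å.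

Lengths are one measure, and bond orders are another. Here the charges are IAO charges and the bond orders are of Wiberg's kind, in the IAO basis, at B3LYP-D3(BJ)/def2-SVP. The two forming bonds stand at a C7-C6 bond order of 0.30 at the transition state and an O4-C3 bond order of 0.35. The three bonds drawn from the start carry a C7-N5 bond order of 1.42, a C6-C3 bond order of 2.44 and an N5-O4 bond order of 1.22. What about charge between the molecules? At this point partner A has given up 0.07 e of charge at the transition state.

Do the two forming bonds move as a pair along the path? Along the path C7-C6 and O4-C3 change together.

So how far along is each one at the saddle point? C7-C6 stands at 30% of its change in bond order at the transition state, and O4-C3 stands at 31% of its change in bond order. At the transition state, O4-C3 and C7-C6 are about equally far along. For the pair, the two forming bonds have made 31% of their change in bond order on average at the transition state. The blind forecast that the transition state would be early holds: the saddle point is early.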